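`CCC(=O)[C@H:8]1[CH2:3][C:7](=O)[O:2]1`

What happens to C3-C8, O2-C7, C3-C7 and C8-O2 in `CCC(=O)[C@H:8]1[CH2:3][C:7](=O)[O:2]1>>CCC(=O)[CH:8]=[O:2].O=[C:7]=[CH2:3]`, and how far does the barrier of this step depend on the kind of calculation? The step drawn here, read from left to right, is a [2+2] cycloreversion of a beta-lactone to a ketene and a carbonyl compound.

The reactant `CCC(=O)[C@H:8]1[CH2:3][C:7](=O)[O:2]1` contains a four-membered ring of C8, C3, C7 and O2. C7 is the carbonyl carbon of the lactone: it carries an exocyclic oxygen by a double bond and is bonded to O2 and to C3. C3 is a ring methylene with two hydrogens, bonded to C7 and to C8. O2 is the ring oxygen, linking C7 to C8. C8 is the stereocentre of the molecule: beyond C3 and O2 it bears one hydrogen and a propanoyl group, whose ketone carbon is attached directly to C8. That ketone group and its ethyl chain stand outside the ring, and none of their bonds is among those that change.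

The ring comes apart across two opposite sides. C3-C8 breaks, and O2-C7 breaks. These two ring bonds share no atom, so the four ring atoms separate as two pairs, C3 with C7 and C8 with O2. The first pair ends up in the ketene `O=[C:7]=[CH2:3]`: C3-C7 rises to a double bond, and C7 now bears two double bonds, one to the methylene carbon C3 and one to its exocyclic oxygen. The second pair ends up in `CCC(=O)[CH:8]=[O:2]`: C8-O2 rises to a double bond, which makes C8 an aldehyde carbon, still bearing its hydrogen and standing next to the ketone carbon.

The geometries come from B3LYP-D3(BJ)/def2-SVP; the barriers, electronic energies in the gas phase, count from the reactant at its lowest located minimum. At B3LYP-D3(BJ)/def2-SVP this step's barrier is 53.8 kcal/mol, at B3LYP-D3(BJ)/def2-TZVP 51.3 kcal/mol: a move by -2.5 kcal/mol. In its class, 161 steps computed alike, the same change comes to -2.7 kcal/mol in the median and to between -3.6 kcal/mol and -2.3 kcal/mol in eight of ten: this step lies inside that span. Add the class's median to a barrier at B3LYP-D3(BJ)/def2-SVP: in eight of ten or more of these steps the sum lay within 0.9 kcal/mol of the barrier at B3LYP-D3(BJ)/def2-TZVP; on a next step of the class allow for as much. Tried on this step: 51.1 kcal/mol expected, 51.3 kcal/mol found at B3LYP-D3(BJ)/def2-TZVP: off by 0.2 kcal/mol, inside the allowance. With the geometries unchanged, a better level, ωB97M-V/def2-TZVP, gives this step a barrier of 59.1 kcal/mol.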